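A: Everything starts from one molecule, `[CH2:3]=[CH:7][CH2:9][O:11][c:6]1[cH:4][cH:5][cH:8][c:2](-c2ccoc2)[cH:12]1`, an ether with an allyl group on oxygen and a furan ring on the benzene ring. In every path O11-C9 breaks and the allyl end C3 bonds to a ring carbon beside C6, the carbon that bears O11.

B: Beside C6 there are two ring carbons. Which one does C3 reach?

A: That is the fork. In `c1cc(-[c:2]2[cH:8]cc[c:6]([O:11][CH2:9][CH:7]=[CH2:3])[cH:12]2)co1>>C1=C[CH:8]=[C:2](c2ccoc2)[C@@H:12]([CH2:3][CH:7]=[CH2:9])[C:6]1=[O:11]` the new bond is C12-C3, and C12 stands between C6 and C2, the carbon with the furan ring. In `c1cc(-c2c[c:6]([O:11][CH2:9][CH:7]=[CH2:3])[cH:4][cH:5][cH:8]2)co1>>C1=C(c2ccoc2)[CH:8]=[CH:5][C@H:4]([CH2:3][CH:7]=[CH2:9])[C:6]1=[O:11]` the new bond is C4-C3, and C4 stands on the other side of C6, with C5 as its neighbour.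

B: That gives two new bonds, yet you count four paths.

A: Each new bond comes in two versions. Paths 3 and 4 form C12-C3 and give `[CH2:9]=[CH:7][CH2:3][C@H:12]1[C:6](=[O:11])C=C[CH:8]=[C:2]1c1ccoc1` and `[CH2:9]=[CH:7][CH2:3][C@@H:12]1[C:6](=[O:11])C=CC=[C:2]1c1ccoc1`. Paths 1 and 2 form C4-C3 and give `[CH2:9]=[CH:7][CH2:3][C@@H:4]1[CH:5]=[CH:8]C(c2ccoc2)=C[C:6]1=[O:11]` and `[CH2:9]=[CH:7][CH2:3][C@H:4]1[CH:5]=[CH:8]C(c2ccoc2)=C[C:6]1=[O:11]`. The products in each pair are drawn as mirror images, but the hand drawn is arbitrary, since each path gives both enantiomers. The six-atom ring of the transition state is a chair on paths 3 and 1 and a boat on paths 4 and 2.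

B: What happens to the remaining bonds?

A: On each path C6-O11 rises to a double bond, C9-C7 rises to a double bond, and C7-C3 drops to a single bond. C12-C6 drops to a single bond on paths 3 and 4, and C4-C6 does so on paths 1 and 2. On paths 1 and 2, C4-C5 drops to a single bond and C5-C8 rises to a double bond.

B: Then three things are open. How far has each bond come at each saddle point? How high is each barrier? What goes along with those barriers?

A: Distances and progress come together here, and by bond order is meant the Wiberg bond order in the IAO basis, at B3LYP-D3(BJ)/def2-SVP. Start with the chair at C12, where the optimised structure has 2.20 Å for C12-C3 and 2.09 Å for O11-C9 at the transition state of path 3. There, C12-C3 has covered 40% of the way to its product bond order, and O11-C9 has covered 67% of the way to its product bond order.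

B: And the boat at C12?

A: That structure has 2.27 Å for C12-C3 and 2.15 Å for O11-C9 at the transition state of path 4. Here, C12-C3 has covered 36% of the way to its product bond order, and O11-C9 has covered 71% of the way to its product bond order.

B: Now C4, the chair and then the boat.

A: The chair has 2.20 Å for C4-C3 and 2.10 Å for O11-C9 at the transition state of path 1, and C4-C3 has covered 39% of the way to its product bond order, while O11-C9 has covered 68% of the way to its product bond order. The boat has 2.27 Å for C4-C3 and 2.19 Å for O11-C9 at the transition state of path 2, and C4-C3 has covered 36% of the way to its product bond order, while O11-C9 has covered 73% of the way to its product bond order.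

B: Which of the two bonds has come further in each structure?

A: At C12, at the transition state of path 3, O11-C9 is further along than C12-C3, and at the transition state of path 4, C12-C3 is less advanced than O11-C9. At C4, at the transition state of path 1, C4-C3 is less advanced than O11-C9, and at the transition state of path 2, O11-C9 is further along than C4-C3. As for the position along the path, the transition state is central in all four paths.

B: How high are the barriers?

A: For the energies, unless something else is named, an energy here is an electronic energy at ωB97M-V/def2-TZVP on geometries from B3LYP-D3(BJ)/def2-SVP in the gas phase and a barrier is counted from the reactant at its lowest located minimum. Across the series, in rising order of the barrier in electronic energy above the reactant at its lowest located minimum at ωB97M-V/def2-TZVP//B3LYP-D3(BJ)/def2-SVP in the gas phase: path 3, 38.6 kcal/mol; path 1, 39.9 kcal/mol; path 4, 43.5 kcal/mol; path 2, 45.1 kcal/mol.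

B: And the two chairs, set against each other?

A: Path 3 is favoured over path 1, of the paths computed. In figures, the barrier in electronic energy above the reactant at its lowest located minimum at ωB97M-V/def2-TZVP//B3LYP-D3(BJ)/def2-SVP in the gas phase of path 3 lies 1.3 kcal/mol below that of path 1.

B: What about the products?

A: In rising order of the reaction energy in electronic energy between the reactant and the product, each at its lowest located minimum at ωB97M-V/def2-TZVP//B3LYP-D3(BJ)/def2-SVP in the gas phase: path 3, 7.4 kcal/mol, and path 4, 7.4 kcal/mol, and path 1, 7.5 kcal/mol, and path 2, 7.5 kcal/mol, about the same.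

B: Now the breaking bond across the series.

A: In rising order of the length of O11-C9 at the transition state: path 3, 2.09 Å, and path 1, 2.10 Å, about the same; path 4, 2.15 Å; path 2, 2.19 Å.

B: Does the O11-C9 distance at the transition state go along with the barrier?

A: Among the four paths, in every pair that differs in both, the lower barrier in electronic energy above the reactant at its lowest located minimum at ωB97M-V/def2-TZVP//B3LYP-D3(BJ)/def2-SVP in the gas phase goes with the shorter O11-C9 distance at the transition state; in one further pair the barrier differs though that distance does not.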